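The forecaster saw the structures, the bonds that change, the level and the medium. It saw no number of the calculation, neither an energy nor a distance. The reaction as drawn is `COC[S@@+:9]([CH2-:7])[C:5](C)(C)[CH3:8]>>COC[S:9][CH3:7].C[C:5](C)=[CH2:8]`. As drawn, from left to right, this step is an alpha',beta elimination of a free sulfonium ylide over five centres, the ylide carbon taking the beta hydrogen, giving an alkene and a sulfide.

In the reactant, C7 is a methylene carbon with a formal negative charge, bound to S9, which carries the formal positive charge. S9 also bears a methoxymethyl group and, through C5, a tert-butyl group. C8 is one of the three methyl carbons on C5, and H8 is one of the hydrogens on C8. The reactant holds no ring, and the methoxymethyl group carries no label among the reacting atoms. Three drawn bonds change: H8-C7 forms, while H8-C8 and C5-S9 break. C8-C5 rises to a double bond. The drawn products are the sulfide `COC[S:9][CH3:7]` and the alkene `[CH2:8]=[C:5](C)C`, and neither has a formal charge. The reacting atoms S9, C7, H8, C8 and C5 form a ring of five atoms at the transition state.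

The forecaster reasoned that the ylide carbon was strongly basic. It reasoned that hydrogen transfer to that carbon would be favorable. The forecaster judged a bond from a tertiary carbon to a cationic sulfur to be intrinsically weak. It expected the stability of the developing alkene to help the cleavage further. The five-membered cyclic geometry should count against all this by forcing a bent hydrogen transfer. The ylide would also have to rotate until C7 aligned with H8. The forecaster judged the height of the barrier from this balance. The forecaster reasoned that a strongly exergonic step that neutralized its charges should pass through a fairly balanced transition state. It expected C5-S9 to be stretched beyond its normal length and not yet gone. It expected H8-C8 to be elongated as well. The forecaster concluded that the transition state would be central.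

The calculation locates a saddle point with a single imaginary frequency of 366i cm-1, and the path runs in one stage. Energies are given in free energy (low modes after Grimme, 1 M) at M06-2X/def2-TZVP//B3LYP-D3(BJ)/def2-SVP in the gas phase and a barrier is counted from the reactant at its lowest located minimum, unless something else is named. The overall step comes with a reaction energy of -45.4 kcal/mol in free energy (low modes after Grimme, 1 M) between the separate, relaxed molecules of the two sides at M06-2X/def2-TZVP//B3LYP-D3(BJ)/def2-SVP in the gas phase. The climb to the saddle point comes out as a 15.4 kcal/mol barrier in free energy (low modes after Grimme, 1 M) above the reactant at its lowest located minimum at M06-2X/def2-TZVP//B3LYP-D3(BJ)/def2-SVP in the gas phase. The blind forecast of 20.0 kcal/mol for the barrier in free energy (low modes after Grimme, 1 M) above the reactant at its lowest located minimum at M06-2X/def2-TZVP//B3LYP-D3(BJ)/def2-SVP in the gas phase was 4.6 kcal/mol too high.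

The geometry of the hydrogen transfer comes next. The optimised path has an H8-C8 distance of 1.10 Å at the reactant end of the path and an H8-C8 distance of 1.20 Å at the transition state. The forecast of 1.35 Å for H8-C8 was 0.15 Å too long. The receiving carbon stands at an H8-C7 distance of 1.78 Å, and the path ends with an H8-C7 distance of 1.10 Å at the product end of the path. The carbon-sulfur cleavage is the other drawn break. Along this bond the structures show a C5-S9 distance of 1.95 Å at the reactant end of the path and a C5-S9 distance of 2.39 Å at the transition state. The forecast of 2.35 Å for C5-S9 was 0.04 Å too short, which counts as a hit.

The electronic structure of the saddle point can now be read. By bond order is meant the Wiberg bond order in the IAO basis, by charge the IAO charge, at B3LYP-D3(BJ)/def2-SVP. The sulfur centre has S9 with a charge of 0.62 e at the reactant end of the path and S9 with a charge of 0.38 e at the transition state. The ylide carbon has C7 with a charge of -0.80 e at the reactant end of the path and C7 with a charge of -0.65 e at the transition state. The three drawn bonds appear as H8-C7 with a bond order of 0.23, H8-C8 with a bond order of 0.73 and C5-S9 with a bond order of 0.39. The two remaining skeleton bonds appear as C8-C5 with a bond order of 1.20 and C7-S9 with a bond order of 1.23.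

How far each drawn bond has come is the last question. H8-C7 stands at 23% of its change in bond order, and H8-C8 stands at 24% of its change in bond order. C5-S9 stands at 46% of its change in bond order. Along the path H8-C8 and H8-C7 change together. The three forming and breaking bonds have made 31% of their change in bond order on average at the transition state, with a synchronicity of 0.76 at the transition state. In the motion across the saddle point, of the stretching of the three forming and breaking bonds in the imaginary mode, H8-C7 makes up 79%. The blind forecast that the transition state would be central does not hold: the saddle point is early.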